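`CC(=O)c1ccc([C:5](=[O:1])[SiH3:4])cc1`

A: Start at C5. As drawn it is a carbonyl carbon with three neighbours: O1 through a double bond, Si4 through a single bond, and a carbon of a benzene ring.

B: Name what sits on the other two atoms.

A: Si4 carries three hydrogens besides C5, so it is a silyl group on the carbonyl carbon. O1 carries nothing but C5.

B: Then the ring.

A: A six-membered benzene ring with two groups opposite each other: the silyl carbonyl unit at C5 and an acetyl group, a methyl group on a second carbonyl carbon.

B: So the molecule holds two carbonyl groups.

A: Yes, and the acetyl group is drawn alike on both sides. The step as drawn runs `CC(=O)c1ccc([C:5](=[O:1])[SiH3:4])cc1>>CC(=O)c1ccc([C:5][O:1][SiH3:4])cc1`.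

B: Read the right side atom by atom.

A: Si4 now stands on O1, with its three hydrogens as on the left. O1 stands between Si4 and C5. C5 has two neighbours, O1 and the ring carbon.

B: Then say which bonds change.

A: Si4-O1 forms and Si4-C5 breaks. C5-O1 drops to a single bond. The bond from C5 to the ring is drawn on both sides. The step drawn here, read from left to right, is a 1,2-shift of silicon from carbon to oxygen in an acylsilane.

B: Fix the terms for energies and bonds, then we walk the path.

A: Barriers are counted from the minimum at the reactant end of the path; unless something else is named they are given in electronic energy, in the gas phase, at B3LYP-D3(BJ)/def2-SVP. By bond order is meant the Wiberg bond order in the IAO basis.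

B: Look at Si4 and its two bonds, Si4-O1 and Si4-C5. Where do they stand at the opening of the stretch?

A: At 1% of the stretch of the path in which the bonds change the electronic energy at B3LYP-D3(BJ)/def2-SVP in the gas phase is 27.3 kcal/mol above the minimum at the reactant end of the path, with Si4-O1 at 2.18 Å (bond order 0.11), Si4-C5 at 1.92 Å (0.85).

B: How high does the path go?

A: The climb comes out as a 35.5 kcal/mol barrier in electronic energy above the minimum at the reactant end of the path at B3LYP-D3(BJ)/def2-SVP in the gas phase, and beside it stands a 28.8 kcal/mol barrier in electronic energy above the minimum at the reactant end of the path at ωB97M-V/def2-TZVP//B3LYP-D3(BJ)/def2-SVP in the gas phase.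

B: Where does the transition state lie?

A: The transition state comes at 42% of the stretch of the path in which the bonds change.

B: How far have the bond changes come there?

A: Judged by how far the bond changes have come at the transition state, 58% on average (under 40% early, over 60% late), the transition state is central; the per cent of the stretch says where it lies on the way, which is another measure.

B: Back to Si4, with O1 on one side and C5 on the other. Where do Si4-O1 and Si4-C5 stand further along the stretch?

A: At 51% of the stretch of the path in which the bonds change the electronic energy at B3LYP-D3(BJ)/def2-SVP in the gas phase is 35.4 kcal/mol above the minimum at the reactant end of the path, with Si4-O1 at 1.79 Å (bond order 0.51), Si4-C5 at 2.12 Å (0.39). The point at 51% of that stretch is not the path's end: its energy stands 2.5 kcal/mol above the minimum at the product end of the path. The calculation gives a reaction energy in electronic energy between the minima at the two ends of the path at B3LYP-D3(BJ)/def2-SVP in the gas phase that comes to 32.9 kcal/mol.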